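As drawn, the reactant `C#[C:2][C@H:4](N)[C:7](=O)[NH2:3]` carries four different groups on its central carbon C4: a hydrogen, an amino group, the ethynyl group through C2, and the primary amide through the carbonyl carbon C7. The amide nitrogen N3 is bonded to C7 and bears two hydrogens. On the product side stand two molecules, `N[CH:4]=[C:7]=O` and `C#[C:2][NH2:3]`. Setting the two sides next to each other gives the bookkeeping. The bond C4-C2 breaks and the amide bond C7-N3 breaks. Between the amide nitrogen and the alkyne carbon, N3-C2 forms. The bond C4-C7 rises to a double bond. The four reacting atoms C2, C4, C7 and N3 are joined in a ring of four atoms at the saddle point, so the amino group of the amide changes places from C7 to C2 while the ethynyl group is released from C4.

What would one expect of such a step from the structures alone? The forecaster reasoned that an exchange of two single bonds in a four-membered arrangement should be intrinsically costly. It reasoned that the lone pair of N3 is shared with the carbonyl group, so that N3 should be a poor nucleophile. In the forecaster's view the alkyne carbon C2 would offer nothing to attract a neutral nitrogen. The forecaster judged both products to be high in energy, so that the product side should do nothing to ease the saddle point. On these reasons the forecaster expected a very high barrier. On geometry, the forecaster argued that the amide bond would have to be largely undone for N3 to reach C2. It therefore expected a strongly stretched amide bond and guessed the same distance for the new bond. The forecaster reasoned that this distance would mean a large loss for the breaking bond but only a beginning for the forming one.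

The geometry of the saddle point comes next, where the calculation gives lengths of 1.46 Å for N3-C2 and 1.99 Å for C4-C2 and 1.69 Å for C7-N3 at the transition state. For the new bond, the forecast of 1.95 Å for N3-C2 came out 0.49 Å too long. For the amide bond, the forecast of 1.95 Å for C7-N3 came out 0.26 Å too long.

How far has each bond come? A word on the quantities used: the bond orders are of Wiberg's kind, in the IAO basis and the charges are IAO charges, at B3LYP-D3(BJ)/def2-SVP on the data set's geometries. The calculation gives a bond order of 0.93 for N3-C2 at the transition state and a bond order of 0.63 for C7-N3. Expressed as shares of the whole change, N3-C2 stands at 78% of its change in bond order, and C7-N3 stands at 49% of its change in bond order. On which of these two is further along: the blind forecast that C7-N3 would be further along than N3-C2 at the transition state does not hold: N3-C2 is further along than C7-N3 at the transition state. For the carbon-carbon bond to the ethynyl group, C4-C2 stands at 58% of its change in bond order at the transition state, and at the transition state, N3-C2 is further along than C4-C2. The bond that becomes the ketene double bond shows a bond order of 1.20 for C4-C7 at the transition state. Over the whole ring, on average the three forming and breaking bonds stand at 62% of their change in bond order, and this is a late transition state.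

How is the charge spread over the ring? The calculation gives C7 with a charge of 0.43 e at the transition state and N3 with a charge of -0.30 e, next to C4 with a charge of -0.18 e.

Only now the energies, with their convention: what follows is electronic energy at B3LYP-D3/TZVP in the gas phase wherever nothing else is named, with each barrier counted from the reactant as the data set optimised it on its own. The energies are the RGD1 data set's own, at B3LYP-D3/TZVP; the set assigned the saddle point to this reaction with a trained classifier and reports no path followed from it at a DFT level; bond orders and charges are ours, at B3LYP-D3(BJ)/def2-SVP on the data set's geometries. For the forward direction the calculation gives a barrier of 89.0 kcal/mol in electronic energy at B3LYP-D3/TZVP in the gas phase (above the reactant as the data set optimised it on its own). On the height of the barrier, the blind forecast of 70.0 kcal/mol for the barrier in electronic energy at B3LYP-D3/TZVP in the gas phase (above the reactant as the data set optimised it on its own) came out 19.0 kcal/mol too low. How do the two sides compare? The calculation gives a reaction energy of 48.2 kcal/mol in electronic energy at B3LYP-D3/TZVP in the gas phase (between the molecules of the two sides, each as the data set optimised it on its own). For the way back, the calculation gives a reverse barrier of 40.8 kcal/mol in electronic energy at B3LYP-D3/TZVP in the gas phase (above the separate products, each as the data set optimised it on its own).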